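In the reaction `[CH2:6]=[S+:9][O-:1].O=C(c1ccco1)[CH:4]=[CH2:2]>>O=C(c1ccco1)[C@@H:4]1[CH2:6][S:9][O:1][CH2:2]1`, which bonds change, what does the step build, and how high is its barrier?

One partner, `[CH2:6]=[S+:9][O-:1]`, holds its reacting atoms in a chain of three: C6 is a methylene carbon doubly bonded to S9, S9 carries the formal positive charge, and O1, singly bonded to S9, carries the formal negative charge. The other partner, `O=C(c1ccco1)[CH:4]=[CH2:2]`, holds its reacting atoms in a carbon-carbon double bond. C2 is a methylene end with two hydrogens. C4 carries one hydrogen and the ketone carbonyl, and that carbonyl carbon is bonded on its other side to a furan ring, at the ring carbon next to the ring oxygen. The carbonyl group and the furan ring are neighbours of the reacting atoms, and both reappear as drawn in the product `O=C(c1ccco1)[C@@H:4]1[CH2:6][S:9][O:1][CH2:2]1`.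

Matching the ends across the arrow gives the connectivity. The chain has C6 and O1 as its ends, and the double bond has C4 and C2 as its ends. C6 joins C4 and O1 joins C2, so the chain adds across the double bond, with the methylene carbon of one partner on the carbonyl-bearing carbon of the other. The new C6-C4 bond and the new O1-C2 bond arise in the same step. C6-S9 drops to a single bond, and C4-C2 drops to a single bond. S9 stays bonded to C6 and O1, and the formal charges of the chain are gone in the drawn product.

Walking round the product ring gives C4, C6, S9, O1, C2 and back to C4: five ring atoms, with sulfur and oxygen adjacent. The ketone carbonyl stays on C4, now a ring carbon and a stereocentre as drawn, flanked by the methylene carbons C6 and C2. At the saddle point the reacting atoms form a ring of five atoms, and the transition state is exo, with the ketone carbonyl s-cis to the reacting C4-C2 double bond. How high is that saddle point?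

Energies are electronic, at B3LYP-D3(BJ)/def2-SVP; the barrier is counted from the complex of the two partners; each number in a solvent rests on single points at the gas-phase geometries and is set against the gas phase; 0.5 kcal/mol or less counts as about the same. For this addition the calculation gives a barrier of 15.5 kcal/mol in the gas phase. With the conductor-like model, acetonitrile lowers the barrier by 1.0 kcal/mol; toluene lowers it by 0.6 kcal/mol. With SMD, acetonitrile lowers the barrier by 2.4 kcal/mol; toluene lowers it by 1.8 kcal/mol. The two continuum models part most for acetonitrile: SMD gives a barrier 1.4 kcal/mol lower than the conductor-like model. By charge is meant the IAO charge. The labelled atoms are C6, S9 and O1 of the three-atom chain and C4 and C2 of the double bond, and at them C6-C4 and O1-C2 form and C6-S9 and C4-C2 drop to single bonds. Signs aside, the labelled atoms bear 0.48 e less charge at the transition state than at the reactant end of the path. Of every 100 steps computed alike whose labelled atoms bear over 0.10 e less charge, signs aside, at the transition state, acetonitrile in the conductor-like model lowers the barrier in 30, leaves it about the same in 35 and raises it in 35: this step is one of the 30 with the lower barrier; in SMD acetonitrile lowers this step's barrier.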